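Every bond survives the step here: each ring, each substituent and each label stays on the same atom at both ends, and the start and end drawings are alike. The origin of both energies and geometries is the neural network potential OrbMol v2. What changes is the angle between two linked rings, and that angle is the thing to track in these notes. In each the step is a rotation about the bond between two aromatic rings, by way of the flat form. Each drawing below carries labels on the axis atoms and on their neighbours, and those neighbours are what I want to read first.

Case A: `O=[c:6]1oc2ccccc2[c:4]([CH3:1])[c:2]1-[c:5]1[n:3]([C@@H:7]2O[C@H](CO)[C@@H](O)[C@H]2O)c2ccccc2[n:8]1`. The axis C2-C5 joins a coumarin at C2 to a benzimidazole at C5, and a sugar ring with a hydroxymethyl arm and two hydroxyl groups hangs on N3. Of the four atoms beside the axis of case A, C4 bears a methyl group, C6 bears a carbonyl oxygen, N3 bears a branched alkyl carbon and N8 is bare. In the flat form of case A C4 lines up with N8, and C6 with N3. The group joined through N3-C7 of case A turns as well.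

Case B: `Fc1cc2c(cc1F)[n:14](C1CC1)[c:11](-[c:13]1[cH:9]ncc(F)[c:15]1[CH3:12])[n:10]2`. The axis C13-C11 links a pyridine at C13 to a benzimidazole at C11; that benzimidazole has two fluorines on its benzene ring and a cyclopropyl group on N14, and the pyridine has a fluorine next to C15. Of the four atoms beside the axis of case B, C9 bears a hydrogen, C15 bears a methyl group, N10 is bare and N14 bears a branched alkyl carbon. In the flat form of case B C15 lines up with N10, and C9 with N14.

Case C: `CCCN(CCC)c1c(C)[n:18][c:21](-[c:19]2[c:16]([CH3:20])cc(C)c[c:17]2OC)[n:22](C(C)C)c1=O`. The axis C19-C21 links a benzene ring at C19 to a pyrimidinone at C21; the benzene ring has a further methyl group beyond C16, and the pyrimidinone carries a dipropylamino group, a methyl group and a carbonyl elsewhere on its ring. Of the four atoms beside the axis of case C, C16 bears a methyl group, C17 bears a methoxy group, N22 bears a branched alkyl carbon and N18 is bare. At the top C16 of case C faces N18 and C17 faces N22.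

Across the set, one ring brings a pair of nitrogens to the axis, and the other ring brings a pair of carbons. The potential was trained to match ωB97M-V with def2-TZVPD. Now the numbers, one molecule at a time. How do the barriers rank? The zero is the starting minimum, with gas-phase electronic energy.

The computation gives an 18.2 kcal/mol barrier for case A. Each barrier comes from one starting conformer only. At the top the twist of one ring against the other of case A comes to 16°; it is about 60° at the outset and about 80° at the finish. On the edge where C4 of case A faces N8, the closest contact at the top is H1···N8 at 2.30 Å. Counted from the start, the final form of case A is 2.2 kcal/mol higher.

Moving on, the path climbs to a saddle point 6.8 kcal/mol above the start for case B. The twist about C13-C11 of case B goes from about 50° at the outset to 13° at the top and to about 60° at the finish. Where C15 of case B passes N10, H12···N10 closes to 2.47 Å at the top. The end minus the start of case B is 0.5 kcal/mol, too little to call one the lower.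

The last path passes through a saddle point 30.3 kcal/mol above the start for case C. At the top the twist about C19-C21 of case C comes to 22°; it is about 75° at the outset and about 75° at the finish. At the top, where C16 of case C meets N18, H20···N18 is down to 2.39 Å. End minus start of case C is 0.0 kcal/mol, too little to call one the lower.

Ranked by rising barrier: case B, case A, case C. Now set the far ends side by side: fluorines in case B, unsubstituted fused benzene rings in case A, a dipropylamino group in case C. The molecules differ in more than the groups beside the axis. A last note for myself, on the paths themselves. Each molecule has a single computed transition state here, and others may exist.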